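I start with what is drawn. One partner is `[CH2-:8]/[N+:7](C)=[CH:5]\C#N`. Its N7 carries a formal positive charge and a methyl group. On one side of N7 sits C8, a methylene end with the formal negative charge. On the other side sits C5, which bears the cyano group. The other partner is `[CH2:2]=[CH:1]COC`. C2 is its terminal methylene, and C1 carries the methoxymethyl group. C5-C2 forms and C8-C1 forms, so a ring closes. The product `COC[C@@H]1C[C@@H](C#N)N(C)C1` holds a five-membered ring with one nitrogen. The transition state has the endo shape.

How high is the climb? The forecaster reasoned that the cyano group stabilises the ylide. It thought the methoxymethyl group would leave the alkene unactivated. The height should then depend on the reactivity of the ylide itself, and the forecaster expected the cyano group to push it up somewhat against a bare ylide. For the reaction energy the forecaster argued that two pi bonds would be traded for two sigma bonds in a ring free of penalty, and it thought the lost delocalisation of the dipole would offset part of this.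

Now I need a convention: energies are given in electronic energy at ωB97M-V/def2-TZVP//B3LYP-D3(BJ)/def2-SVP in the gas phase, unless something else is named, and a barrier is counted from the separated molecules. The saddle point then stands at a barrier in electronic energy above the separated molecules at ωB97M-V/def2-TZVP//B3LYP-D3(BJ)/def2-SVP in the gas phase that comes to 2.0 kcal/mol. The blind forecast of 13.0 kcal/mol for the barrier in electronic energy above the separated molecules at ωB97M-V/def2-TZVP//B3LYP-D3(BJ)/def2-SVP in the gas phase lies 11.0 kcal/mol over the calculated value. For the energy of the whole step, the blind forecast of -42.0 kcal/mol for the reaction energy in electronic energy between the separate, relaxed molecules of the two sides at ωB97M-V/def2-TZVP//B3LYP-D3(BJ)/def2-SVP in the gas phase lies 24.3 kcal/mol over the calculated value.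

I go on through the kinds of energy. Zero-point energy is the vibrational energy that a molecule keeps even in its lowest state. With it included, the calculation has a barrier in electronic energy with zero-point energy above the separated molecules at ωB97M-V/def2-TZVP//B3LYP-D3(BJ)/def2-SVP in the gas phase that comes to 4.0 kcal/mol. Next is the enthalpy, with a barrier in enthalpy above the separated molecules at ωB97M-V/def2-TZVP//B3LYP-D3(BJ)/def2-SVP in the gas phase that comes to 3.2 kcal/mol. Then comes the free energy, with a barrier in free energy (harmonic, 1 atm) above the separated molecules at ωB97M-V/def2-TZVP//B3LYP-D3(BJ)/def2-SVP in the gas phase that comes to 17.3 kcal/mol. I change the treatment of the low modes and find a barrier in free energy (low modes after Grimme, 1 atm) above the separated molecules at ωB97M-V/def2-TZVP//B3LYP-D3(BJ)/def2-SVP in the gas phase that comes to 17.6 kcal/mol. I change the standard state as well and arrive at a barrier in free energy (low modes after Grimme, 1 M) above the separated molecules at ωB97M-V/def2-TZVP//B3LYP-D3(BJ)/def2-SVP in the gas phase that comes to 15.7 kcal/mol.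

One question is left. From where do I count? I move the starting point of the count and get a barrier in electronic energy above the complex of the two partners at ωB97M-V/def2-TZVP//B3LYP-D3(BJ)/def2-SVP in the gas phase that comes to 8.4 kcal/mol.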